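`C=C(C)[N:8](O)[CH2:9][CH2:7]C`

The nitrogen N8 of the reactant bears three groups, a hydroxyl group, an isopropenyl group and a propyl chain, and the reaction as drawn is `C=C(C)[N:8](O)[CH2:9][CH2:7]C>>[H]/[C-:9]=[N+:8](\O)C(=C)C.C[CH3:7]`. Sorted by what happens to the bonds, this step stands with steps that start from one molecule, from two public data sets, recomputed alike, in which likewise a carbon-hydrogen bond forms, a carbon-carbon bond breaks, a carbon-hydrogen bond breaks and a carbon-nitrogen single bond becomes a double bond. The sorting looks at the changing bonds and at which of them share an atom, at nothing beyond in the molecule; the members hold up to 10 non-hydrogen atoms. In the reactant `C=C(C)[N:8](O)[CH2:9][CH2:7]C`, C9 is the methylene carbon of the propyl chain that is bonded to N8, and H9 is one of its two hydrogens. C7 is the neighbouring methylene carbon, which bears the terminal methyl group. N8 is a neutral nitrogen with three single bonds. Two bonds at C9 break, C9-H9 and C9-C7, and H9 ends up on C7, where the new bond C7-H9 forms. C7 and its methyl group leave as ethane, `C[CH3:7]`. C9-N8 rises to a double bond. In the other product, `[H]/[C-:9]=[N+:8](\O)C(=C)C`, C9 bears one hydrogen and a formal negative charge, and N8 bears a formal positive charge. At the saddle point, C9, H9 and C7 form a three-membered ring, and N8 lies outside it. Gas phase, electronic energies, barriers from the minimum at the reactant end of the path; the geometries come from B3LYP-D3(BJ)/def2-SVP. Between B3LYP-D3(BJ)/def2-SVP and ωB97M-V/def2-TZVP this step's barrier moves by +6.5 kcal/mol: from 74.7 kcal/mol to 81.2 kcal/mol. Its class, 94 steps computed alike, has a median of +5.3 kcal/mol for that change, with eight of ten from +0.8 kcal/mol to +9.3 kcal/mol: this step lies inside that span. For a next step of this class computed alike, add the class's median to its barrier at B3LYP-D3(BJ)/def2-SVP and allow 4.5 kcal/mol either way for the barrier at ωB97M-V/def2-TZVP: of the steps counted, eight of ten or more bear that out. If nothing is added, this step's barrier at B3LYP-D3(BJ)/def2-SVP is 6.5 kcal/mol off the one at ωB97M-V/def2-TZVP; adding the median gives 80.0 kcal/mol and leaves 1.2 kcal/mol: within the allowance. This step belongs to the 94 steps counted.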